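Going by `F[C:5]F.COC(OC)[CH:6]=[C:2](C)C>>COC(OC)[C@H:6]1[C:5](F)(F)[C:2]1(C)C`, two bonds have to be made, C5-C6 and C5-C2, and the list of bonds to break is empty. As drawn, from left to right, this step is an addition of a singlet carbene to an alkene (cyclopropanation).

I take the two reactants one at a time. The one with the fluorines is `F[C:5]F`. Its carbon is C5. C5 carries two fluorine atoms and no hydrogen. In the drawn product C5 has four bonds: two to fluorine, one to C6 and one to C2.

The other reactant is `COC([CH:6]=[C:2](C)C)OC`. Its double bond runs between C6 and C2. C6 carries one hydrogen and a carbon that bears two methoxy groups. C2 carries two methyl groups. The two ends of that double bond are different, and C5 has to bond to both of them. C6-C2 drops to a single bond.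

The drawn product is `COC(OC)[C@@H:6]1[C:2](C)(C)[C:5]1(F)F`. It holds a three-membered ring. C5, C6 and C2 are its corners. The fluorines stay on C5, the methyl groups stay on C2, and the carbon with the two methoxy groups stays on C6. That settles the structures.

Now I follow the path, and I fix my terms. The level here is B3LYP-D3(BJ)/def2-SVP in the gas phase and the kind of energy electronic energy, save where another is named; a barrier is measured from the complex of the two partners. The bond orders are of Wiberg's kind, in the IAO basis.

I look at the contacts C5-C6 and C5-C2. The point at 2% of the stretch of the path in which the bonds change has an electronic energy at B3LYP-D3(BJ)/def2-SVP in the gas phase of 0.9 kcal/mol above the complex of the two partners, with 2.55 Å for C5-C6 (bond order 0.11), 2.90 Å for C5-C2 (0.08).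

Where does the transition state lie? The transition state comes at 40% of the stretch of the path in which the bonds change.

How high does it stand? The climb comes out as a barrier of 3.8 kcal/mol above the complex of the two partners, in electronic energy at B3LYP-D3(BJ)/def2-SVP in the gas phase. My second figure for the same climb is a barrier of 9.1 kcal/mol above the complex of the two partners, in electronic energy at ωB97M-V/def2-TZVP//B3LYP-D3(BJ)/def2-SVP in the gas phase.

How far have the two forming bonds come at the transition state? The two forming bonds have made 36% of their change in bond order at the transition state, on average: by that measure (under 40% early, over 60% late) it is early; where it lies on the way, in per cent of the stretch, is another measure.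

I note the shape of the path as well. Along the path the bonds change in one stage.

I go back to C5-C6 and C5-C2 and read them once again. The point at 98% of the stretch of the path in which the bonds change has an electronic energy at B3LYP-D3(BJ)/def2-SVP in the gas phase of 25.3 kcal/mol below the complex of the two partners, with 1.47 Å for C5-C6 (bond order 0.98), 1.76 Å for C5-C2 (0.80).

The point at 98% of that stretch is not the path's end: its energy stands 25.1 kcal/mol above the minimum at the product end of the path. For the step as a whole, the calculation gives a reaction energy of -50.4 kcal/mol between the minima at the two ends of the path, in electronic energy at B3LYP-D3(BJ)/def2-SVP in the gas phase.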